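I take the drawing as it stands: `C[Si:4](C)(C)[C:1](C1CC1)=[O:3]>>C[Si:4](C)(C)[O:3][C:1]C1CC1`. The forecaster thought straight away of the strong bond that silicon would make to oxygen. As drawn, from left to right, this step is a 1,2-shift of silicon from carbon to oxygen in an acylsilane.

I read the left side. C1 carries the trimethylsilyl group, the cyclopropyl group and O3. O3 is joined to C1 by a double bond. I read the right side. Si4 now stands on O3, and C1 has O3 and the cyclopropyl group as its two neighbours. Si4 keeps its three methyl groups. I list the changes and commit to them. Si4-O3 forms. Si4-C1 breaks. C1-O3 drops to a single bond. So silicon moves between two atoms that are bonded to each other.

What comes next is the forecaster's reasoning, and I keep it apart from the numbers. The forecaster reasoned that the product was a singlet carbene, and it judged the step uphill. The forecaster argued that the new silicon-oxygen bond would not pay for the lost carbonyl pi bond and the lost silicon-carbon bond. The forecaster thought that C1 would be left electron-deficient. The forecaster concluded that a transition state leading to such a high-energy species should resemble the product. It expected a late transition state. The silicon-carbon bond should be stretched well beyond its normal length. The silicon-oxygen bond should already be fairly short and should still be incomplete. The barrier should lie somewhat above the energy of the step itself.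

I leave the forecast there and turn to the calculation, one question at a time.

Which bond do I ask about now? The breaking one. The calculation starts it with Si4-C1 at 1.95 Å at the reactant end of the path. The optimised saddle point has Si4-C1 at 2.03 Å at the transition state. The forecast of 2.35 Å for Si4-C1 was 0.32 Å too long.

Now the forming bond. The same saddle point holds Si4-O3 at 1.88 Å. The forecast of 1.92 Å for Si4-O3 was 0.04 Å too long, which counts as a hit. The path ends with Si4-O3 at 1.74 Å at the product end of the path.

Lengths alone leave me short of a measure of progress, so I need bond orders. Bond orders are Wiberg bond orders in the IAO basis and charges are IAO charges, at B3LYP-D3(BJ)/def2-SVP. The saddle point carries a bond order of 0.40 for Si4-O3 at the transition state, beside a bond order of 0.50 for Si4-C1. The carbon-oxygen bond comes in with a bond order of 1.56 for C1-O3. How far has each changing bond come? Si4-O3 has covered 56% of the way to its product bond order. Si4-C1 has covered 41% of the way to its product bond order. Si4-O3 is further along than Si4-C1 at the transition state. The two forming and breaking bonds have made 49% of their change in bond order on average at the transition state. The blind forecast that the transition state would be late does not hold: this is a central transition state.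

Where does the charge sit along the way? Si4 opens with a charge of 1.02 e on Si4 at the reactant end of the path and then carries a charge of 1.23 e on Si4 at the transition state. O3 shows a charge of -0.41 e on O3 at the reactant end of the path and then a charge of -0.47 e on O3 at the transition state.

I look at the path as a whole. The path has a single stage.

Energies remain, and they need a frame. Unless something else is named, an energy here is an electronic energy at ωB97M-V/def2-TZVP on geometries from B3LYP-D3(BJ)/def2-SVP in the gas phase, and a barrier is counted from the reactant at its lowest located minimum. For the whole step the calculation reports a 21.0 kcal/mol reaction energy in electronic energy between the separate, relaxed molecules of the two sides at ωB97M-V/def2-TZVP//B3LYP-D3(BJ)/def2-SVP in the gas phase.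

How high is the climb? Keeping the structures of the saddle point and of the minima on both sides as B3LYP-D3(BJ)/def2-SVP gave them, the barrier in electronic energy above the reactant at its lowest located minimum in the gas phase is 35.2 kcal/mol at B3LYP-D3(BJ)/def2-SVP, 33.0 kcal/mol at B3LYP-D3(BJ)/6-31G(d), 28.7 kcal/mol at M06-2X/def2-TZVP, 34.9 kcal/mol at ωB97X-D/6-311+G(d,p) and 28.4 kcal/mol at ωB97M-V/def2-TZVP. The blind forecast of 29.0 kcal/mol for the barrier in electronic energy above the reactant at its lowest located minimum at ωB97M-V/def2-TZVP//B3LYP-D3(BJ)/def2-SVP in the gas phase was 0.6 kcal/mol too high, which counts as a hit.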